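Let us put the step on the board: `CO/[CH:1]=[CH:4]/[CH:8]=[CH2:5].CC[C:6]#[C:2]C(=O)OC>>CC[C:6]1=[C:2](C(=O)OC)[CH2:5][CH:8]=[CH:4][C@H:1]1OC`. The forecaster thought of the methoxy-bearing diene as electron-rich and of the alkynyl ester as electron-poor. The step drawn here, read from left to right, is a Diels-Alder reaction with an alkyne as the dienophile. Turning an acyl group about its bond to the alkyne carbon can give more than one saddle point, and only one of them is given here, so its barrier is not shown to be the lowest; in a check of twelve reactions of ester and ketone alkynes (b3lyp-d3bj with def2-svp, three starts each, one group turned) two or three were found, the next about as high as the lowest on ten. Partner A is `[CH2:5]=[CH:8]/[CH:4]=[CH:1]/OC`, which bears C1, C4, C5 and C8, and partner B is `CC[C:6]#[C:2]C(=O)OC`, which bears C2 and C6.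

Let us read the drawing before anything else. C1 carries the methoxy group, C2 the ester group and C6 the ethyl group, and C5 is a methylene end. Two bonds form, C5-C2 and C1-C6, and a ring of six atoms closes. C8-C4 rises to a double bond, while C5-C8 and C4-C1 drop to single bonds. C2-C6 is a triple bond on the left of the arrow and a double bond on the right.

Now we stay with the forecaster for a while. The forecaster reasoned, mistakenly, that C1 would be the most nucleophilic carbon of the diene and C2 the most electrophilic carbon of the alkyne; in fact the methoxy group makes C5 the nucleophilic end, and the ester makes C6 the electrophilic one. In the drawing C1 and C2 end up in different new bonds. The forecaster concluded that polarization should then push C5-C2 furthest, with the unsubstituted end C5 attacking the ester-bearing C2. The forecaster expected that bond to be clearly the shorter of the two at the transition state. The forecaster judged that C1-C6 should trail as the more reluctant bond, between a methoxy-bearing carbon and an ethyl-bearing one. The forecaster pictured a transition state with both bonds still long. The forecaster judged that this transition state would be early, since the ring bonds should stand far from their final lengths and the alkyne should stay nearly linear. The forecaster reasoned that an activated alkyne and a moderately activated diene should help the barrier, while the entropic penalty of a bimolecular step and the reluctant C1-C6 bond should push it up.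

With all of that on the board, we turn to the calculation. It locates a saddle point with a single imaginary frequency of 383i cm-1, and the path has a single stage.

What about the two new bonds? We take C5-C2 to begin with, and the optimised structure has a C5-C2 distance of 2.23 Å at the transition state. The forecast of 2.15 Å for C5-C2 is 0.08 Å shorter than the calculated value and counts as a hit. Now for the other new bond, where we find a C1-C6 distance of 2.36 Å. The forecast of 2.55 Å for C1-C6 is 0.19 Å longer than the calculated value. Let us write the pair side by side: C5-C2 at the transition state, 2.23 Å, is shorter than C1-C6, 2.36 Å. For comparison we also note a C5-C2 distance of 1.51 Å at the product end of the path and a C1-C6 distance of 1.52 Å. Of the stretching of the two forming bonds in the imaginary mode, C5-C2 makes up 63%.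

We now move from distances to electrons, and by bond order is meant the Wiberg bond order in the IAO basis, by charge the IAO charge, at B3LYP-D3(BJ)/def2-SVP. The new bonds stand at a C5-C2 bond order of 0.31 at the transition state and a C1-C6 bond order of 0.25. C5-C2 has covered 30% of the way to its product bond order, and C1-C6 has covered 25% of the way to its product bond order. The two forming bonds have made 28% of their change in bond order on average. C5-C2 and C1-C6 are about equally far along at the transition state. The blind forecast that the transition state would be early holds: the transition state is early.

Around the ring the saddle point carries a C8-C4 bond order of 1.33 at the transition state, a C5-C8 bond order of 1.55 and a C4-C1 bond order of 1.47. The alkyne unit keeps a C2-C6 bond order of 2.38.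

Where does the charge go between the partners? Partner A has given up 0.11 e of charge at the transition state, and partner B has taken up 0.11 e of charge at the transition state. And the orbitals on the two partners? The gap from the HOMO of partner B to the LUMO of partner A at B3LYP-D3(BJ)/def2-SVP, 6.9 eV, is larger than the gap from the HOMO of partner A to the LUMO of partner B at B3LYP-D3(BJ)/def2-SVP, 4.7 eV.

That leaves the energies, and unless the sentence names something else, read every energy as free energy (harmonic, 1 M) at PBE0-D3(BJ)/def2-TZVP on geometries from B3LYP-D3(BJ)/def2-SVP in the gas phase and every barrier as measured from the separated molecules. The step as a whole comes to a reaction energy of -44.4 kcal/mol between the separate, relaxed molecules of the two sides, in free energy (harmonic, 1 M) at PBE0-D3(BJ)/def2-TZVP//B3LYP-D3(BJ)/def2-SVP in the gas phase. And how high is the climb? On the geometries optimised at B3LYP-D3(BJ)/def2-SVP, the saddle point's and those of the minima on both sides, the barrier in free energy (harmonic, 1 M) above the separated molecules in the gas phase comes to 27.6 kcal/mol at B3LYP-D3(BJ)/def2-SVP, 37.8 kcal/mol at B3LYP/6-31G(d), 31.9 kcal/mol at ωB97X-D/def2-SVP, 35.7 kcal/mol at ωB97X-D/def2-TZVP and 29.6 kcal/mol at PBE0-D3(BJ)/def2-TZVP. The blind forecast of 28.0 kcal/mol for the barrier in free energy (harmonic, 1 M) above the separated molecules at PBE0-D3(BJ)/def2-TZVP//B3LYP-D3(BJ)/def2-SVP in the gas phase lies 1.6 kcal/mol under the calculated value and counts as a hit.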